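`OC[C:1](/[CH:7]=[CH:5]\[CH:4]=[CH2:6])=[CH2:9]>>OC[C:1]1=[CH:7][CH:5]=[CH:4][CH2:6][CH2:9]1`

`Oc1ccc([C:1](/[CH:7]=[CH:5]\[CH:4]=[CH2:6])=[CH2:9])cc1>>Oc1ccc([C:1]2=[CH:7][CH:5]=[CH:4][CH2:6][CH2:9]2)cc1`

The two reactions shown share their class: either one, taken from left to right as drawn, is a 6 pi electrocyclic ring closure.

The single change between the two structures is the group on C1: the hydroxymethyl member carries a hydroxymethyl group there, and the 4-hydroxyphenyl member carries a benzene ring with a hydroxyl group at the position opposite its link to C1. The bond changes are common to both members. On the left-hand side stands an open chain of six carbons in the sequence C9, C1, C7, C5, C4, C6, with double bonds at C1-C9, C5-C7 and C6-C4. On the right-hand side these six carbons form a six-membered ring. C6-C9 is the new bond, and it closes the ring between the two chain ends. No link between two atoms is gone. Each of C1-C9, C5-C7 and C6-C4 drops to a single bond; each of C7-C1 and C4-C5 rises to a double bond. On both sides the group stands directly on C1, an atom whose bonds change. On the left-hand side C1 is an inner chain carbon, double-bonded to the chain end C9. On the right-hand side C1 is a ring carbon, double-bonded to C7 and next to C9, one end of the new bond. In the 4-hydroxyphenyl member the hydroxyl oxygen lies further off, across the benzene ring from C1.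

At neither level is a structure relaxed again: reactants and products stand as optimised at B3LYP-D3(BJ)/def2-SVP; a difference of 1.0 kcal/mol or less is too close to call; above that, the lower reaction energy is the more negative or less positive one; only the level changes; the reaction energies stay electronic and in the gas phase; for both members the reaction energy is taken between the reactant and the product, each at its lowest located minimum, right-hand side less left-hand side.

The hydroxymethyl member's reaction energy at B3LYP/def2-SVP amounts to -19.3 kcal/mol, the 4-hydroxyphenyl member's to -21.5 kcal/mol; the 4-hydroxyphenyl member's reaction energy is the lower of the two, by 2.2 kcal/mol.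

At B3LYP-D3(BJ)/def2-SVP the reaction energy of the hydroxymethyl member is -20.1 kcal/mol and that of the 4-hydroxyphenyl member -21.4 kcal/mol: the 4-hydroxyphenyl member is lower in reaction energy by 1.3 kcal/mol.

The 4-hydroxyphenyl member's reaction energy less the hydroxymethyl member's equals the energy of an exchange on paper, in which the 4-hydroxyphenyl member's reaction runs forwards and the hydroxymethyl member's backwards.

The hydroxymethyl member's reaction energy shifts by -0.8 kcal/mol between B3LYP/def2-SVP and B3LYP-D3(BJ)/def2-SVP; the 4-hydroxyphenyl member's shifts by +0.1 kcal/mol; the difference was -2.2 kcal/mol and becomes -1.3 kcal/mol: a change of 0.9 kcal/mol.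

For this class the count runs over 108 pairs, which draw on 88 reactions: a pair's difference changes by a median of 0.4 kcal/mol, against 1.0 kcal/mol for a reaction energy alone, both as sizes; in eight pairs out of ten the change is 1.0 kcal/mol or less; of 78 pairs with a lower member at B3LYP/def2-SVP, that member is still the lower at B3LYP-D3(BJ)/def2-SVP in 75, the other one in none, and the call is too close in 3; that count includes this pair.

Given a further pair from this class, estimate the difference at B3LYP-D3(BJ)/def2-SVP by the one at B3LYP/def2-SVP; eight times out of ten the two lie within 1.0 kcal/mol; in 75 of the 78 ranked pairs the lower member stays the same; single reaction energies are shifted at least twice as much, 1.0 kcal/mol against 0.4 kcal/mol in the median; what is measured is the change of level, not the error of either level.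

The rule, applied to this pair, misses by 0.9 kcal/mol, within the 1.0 kcal/mol allowed; and the 4-hydroxyphenyl member keeps the lower reaction energy from B3LYP/def2-SVP to B3LYP-D3(BJ)/def2-SVP.

How often such an estimate holds was counted on some computed cases of the class; for further cases it may hold less often.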